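The question is what stands on each side of the step `C/[CH:4]=[CH:5]/[CH:2]=[CH:6]\[C:3](Cc1ccccc1)=[C:8]=O>>C[C@H:4]1[CH:5]=[CH:2][CH:6]=[C:3](Cc2ccccc2)[C:8]1=O` and which bonds differ between the two. As drawn, from left to right, this step is a six-electron ring closure of a dienylketene to a cyclohexa-2,4-dienone. At one end of the open reacting chain, C4 carries a methyl group and one hydrogen and is doubly bonded to C5. At the other end, C8 is the ketene carbon, doubly bonded to oxygen and to C3, and it bears no hydrogen. C3, the neighbour of C8, carries a benzyl group, whose methylene links a phenyl ring to the chain. Between these ends, C5 is singly bonded to C2, C2 is doubly bonded to C6, and C6 is singly bonded to C3; C5, C2 and C6 each bear one hydrogen. The C4-C5 double bond is drawn trans, with the methyl group and C2 on opposite sides, and the C2-C6 double bond is drawn cis, with C5 and C3 on one side. The product is a cyclohexadienone, a six-membered ring of carbon atoms that carries a ketone group. In it, C8-C4 is the one new bond, and it closes the ring. C8 is now the ketone carbon, with C3 and C4 as its ring neighbours. C3-C6 rises to a double bond, C2-C5 rises to a double bond, C8-C3 drops to a single bond, C6-C2 drops to a single bond and C5-C4 drops to a single bond. C4 now has four different partners: the methyl carbon, its hydrogen, C5 and C8. The drawing gives this new stereocentre one defined configuration. The energies are electronic, in the gas phase; both levels are run on one set of geometries, from B3LYP-D3(BJ)/def2-SVP; by reaction energy is meant the difference between the minima at the two ends of the path. From B3LYP-D3(BJ)/def2-SVP to B3LYP-D3(BJ)/def2-TZVP this step's reaction energy goes from -31.4 kcal/mol to -27.6 kcal/mol: the reaction energy shifts by +3.8 kcal/mol. In this class, with 67 steps counted, the median shift is +2.7 kcal/mol and eight of ten fall between +2.2 kcal/mol and +3.1 kcal/mol; this step is among those counted and lies over that span. On a further step of the class, add 2.7 kcal/mol to its reaction energy at B3LYP-D3(BJ)/def2-SVP to estimate the one at B3LYP-D3(BJ)/def2-TZVP, usually to within 0.5 kcal/mol, that span's farthest reach from its median; the margin is on the shift between the two levels alone, not on how accurate either level is. This step by the rule: -31.4 kcal/mol plus 2.7 kcal/mol comes to -28.7 kcal/mol, where B3LYP-D3(BJ)/def2-TZVP gives -27.6 kcal/mol; the two values lie 1.1 kcal/mol apart, outside the margin.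

How often such an estimate holds was counted on some computed cases of the class; for further cases it may hold less often.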